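How high is the barrier of this step, and how far does the number differ from one level of theory to another?

To see what has to be made and broken, read the labels in `CC(=O)O/[CH:2]=[CH:8]\[CH:5]=[CH2:9].FC(F)[CH:4]=[O:7]>>CC(=O)O[C@H:2]1[CH:8]=[CH:5][CH2:9][C@@H:4](C(F)F)[O:7]1`. Two bonds form, C9-C4 and C2-O7. Around them the drawing rearranges the rest: C4-O7 drops to a single bond, C8-C2 drops to a single bond, C9-C5 drops to a single bond, and C5-C8 rises to a double bond. C2, C8, C5, C9, C4 and O7 make up the six-membered ring of the product, with the ester group on C2 and the difluoromethyl group on C4. The step drawn here, read from left to right, is a hetero-Diels-Alder reaction of a diene with a heterodienophile.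

At the saddle point the reacting atoms form a ring of six atoms, and this saddle point is exo, with the difluoromethyl group as the reference group. That saddle point and the minima on both sides were optimised at B3LYP-D3(BJ)/def2-SVP, and every other level here is a single point on those structures.

Three things are open. What does the step cost at the level of the geometry? What does each further level give? And how large is each shift against the level of the geometry?

Unless something else is named, an energy here is an electronic energy at B3LYP-D3(BJ)/def2-SVP in the gas phase and a barrier is counted from the separated molecules. The calculation gives a barrier of 11.2 kcal/mol above the separated molecules, in electronic energy at B3LYP-D3(BJ)/def2-SVP in the gas phase. For the step as a whole there is a reaction energy of -34.9 kcal/mol between the separate, relaxed molecules of the two sides, in electronic energy at B3LYP-D3(BJ)/def2-SVP in the gas phase.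

Next in line is a level with another functional and another basis set. What comes out for the saddle point? This level yields a barrier of 12.8 kcal/mol above the separated molecules, in electronic energy at M06-2X/6-31G(d)//B3LYP-D3(BJ)/def2-SVP in the gas phase. The two ends of the step are separated by a reaction energy of -42.5 kcal/mol between the separate, relaxed molecules of the two sides, in electronic energy at M06-2X/6-31G(d)//B3LYP-D3(BJ)/def2-SVP in the gas phase. How large is the shift? Set against B3LYP-D3(BJ)/def2-SVP, M06-2X/6-31G(d)//B3LYP-D3(BJ)/def2-SVP raises the barrier, counted from the separated molecules, by 1.6 kcal/mol; both barriers are in electronic energy in the gas phase.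

Now keep that functional and take another basis set. Here the step has a barrier of 18.5 kcal/mol above the separated molecules, in electronic energy at M06-2X/def2-TZVP//B3LYP-D3(BJ)/def2-SVP in the gas phase. Its two ends stand at a reaction energy of -35.1 kcal/mol between the separate, relaxed molecules of the two sides, in electronic energy at M06-2X/def2-TZVP//B3LYP-D3(BJ)/def2-SVP in the gas phase. Against the level of the geometry, the shift is this: set against B3LYP-D3(BJ)/def2-SVP, M06-2X/def2-TZVP//B3LYP-D3(BJ)/def2-SVP raises the barrier, counted from the separated molecules, by 7.3 kcal/mol; both barriers are in electronic energy in the gas phase.

Then comes another functional on that same basis set. The saddle point now stands at a barrier of 18.7 kcal/mol above the separated molecules, in electronic energy at ωB97M-V/def2-TZVP//B3LYP-D3(BJ)/def2-SVP in the gas phase. For the whole step the calculation has a reaction energy of -35.4 kcal/mol between the separate, relaxed molecules of the two sides, in electronic energy at ωB97M-V/def2-TZVP//B3LYP-D3(BJ)/def2-SVP in the gas phase. One shift remains to be asked about. Set against B3LYP-D3(BJ)/def2-SVP, ωB97M-V/def2-TZVP//B3LYP-D3(BJ)/def2-SVP raises the barrier, counted from the separated molecules, by 7.5 kcal/mol; both barriers are in electronic energy in the gas phase.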